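In `C[Se:2]C1CC1.C[C:3](=[O:9])[O:8][OH:6]>>C[Se@@:2](C1CC1)=[O:6].C[C:3]([OH:9])=[O:8]`, the bonds to be made are Se2-O6 and H6-O9, and the bonds to be broken are O6-H6 and O6-O8. The step drawn here, read from left to right, is an oxidation of a selenide to the selenoxide by a peracid. On the left stands methyl cyclopropyl selenide: Se2 carries a methyl group and a cyclopropyl group, a ring of three carbons, and has no oxygen on it. Beside it stands peracetic acid, a chain that runs from its methyl group through C3 to O8, then O6, and ends in H6, with O9 as the other oxygen on C3, double-bonded there. On the right stands the selenoxide, where Se2 keeps its methyl and cyclopropyl groups and is drawn double-bonded to O6, the oxygen that has left O8. The drawing gives Se2 a defined configuration in this product, with three different groups on it. Next to the selenoxide stands acetic acid, and on its C3 the two oxygens have traded roles: O8-C3 rises to a double bond, C3-O9 drops to a single bond, and O9 now bears the former H6.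

A reaction energy is the difference between the separate, relaxed molecules of the two sides; the comparison is of electronic energies in the gas phase; one set of geometries, optimised at B3LYP-D3(BJ)/def2-SVP, serves both levels. This step's reaction energy is -26.8 kcal/mol at B3LYP-D3(BJ)/def2-SVP and -31.9 kcal/mol at ωB97M-V/def2-TZVP, a shift of -5.1 kcal/mol. Over 36 counted steps of this class, the shift has a median of -5.4 kcal/mol, eight of ten from -6.0 kcal/mol to -4.1 kcal/mol; among those counted, this step lies inside that span. On a further step of the class, its reaction energy at B3LYP-D3(BJ)/def2-SVP less 5.4 kcal/mol stands for the one at ωB97M-V/def2-TZVP, with a margin of 1.3 kcal/mol, as far as that span reaches from the median; it is the shift's spread that the margin measures: how near either level comes to the true value is another matter. This step by the rule: -26.8 kcal/mol less 5.4 kcal/mol comes to -32.2 kcal/mol; the calculation at ωB97M-V/def2-TZVP has -31.9 kcal/mol; 0.3 kcal/mol apart, inside the margin.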